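The reaction as drawn is `F[C:2]([CH:9]=[CH2:1])=[CH2:4].c1cncc(C[CH:7]=[O:6])c1>>F[C:2]1=[CH:9][CH2:1][C@H:7](Cc2cccnc2)[O:6][CH2:4]1`. Start with what stands on the reacting atoms. C2 carries the fluorine and sits between C9 and C4. C1 and C4 are the methylene ends of the four-carbon chain, and C9 bears one hydrogen. C7 is the aldehyde carbon: it holds O6, one hydrogen and a methylene group that leads on to a pyridine ring. As drawn, from left to right, this step is a hetero-Diels-Alder reaction of a diene with a heterodienophile.

What has to change to get from the left side to the right? Two bonds form, C1-C7 and C4-O6, and they close a six-membered ring of C1, C9, C2, C4, O6 and C7. C9-C2 rises to a double bond. C1-C9 drops to a single bond. C2-C4 drops to a single bond. C7-O6 drops to a single bond. The fluorine stays on C2, and the methylene group with its pyridine ring stays on C7.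

Is there a saddle point for this change? The calculation locates one at B3LYP-D3(BJ)/def2-SVP, with the reacting atoms in a ring of six atoms and an endo shape. The saddle point and the minima on both sides were optimised at that level, and every other level here is a single point on those geometries.

Three things remain open. How high is the saddle point above the two molecules? How much of that height depends on the level? What energy separates the two sides of the step?

The setting, unless another is named: electronic energy, B3LYP-D3(BJ)/def2-SVP, the gas phase, with a barrier measured from the separated molecules. Take the shifts before the values, and one change of basis set first. From B3LYP-D3(BJ)/def2-SVP to B3LYP-D3(BJ)/6-31G(d)//B3LYP-D3(BJ)/def2-SVP the barrier, counted from the separated molecules, moves by 0.9 kcal/mol: the two values count as about the same; both barriers are in electronic energy in the gas phase. What does a further basis set do, with the same functional? From B3LYP-D3(BJ)/def2-SVP to B3LYP-D3(BJ)/def2-TZVP//B3LYP-D3(BJ)/def2-SVP the barrier, counted from the separated molecules, rises by 3.7 kcal/mol; both barriers are in electronic energy in the gas phase. And what does another functional do, on the basis set of the geometry's own level? From B3LYP-D3(BJ)/def2-SVP to ωB97X-D/def2-SVP//B3LYP-D3(BJ)/def2-SVP the barrier, counted from the separated molecules, rises by 3.0 kcal/mol; both barriers are in electronic energy in the gas phase.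

A shift alone leaves the reader without the height itself, and a sceptic wants each value spelled out. With the saddle point and the minima on both sides kept as optimised at B3LYP-D3(BJ)/def2-SVP, the barrier in electronic energy above the separated molecules in the gas phase comes to 21.9 kcal/mol at B3LYP-D3(BJ)/def2-SVP, 21.0 kcal/mol at B3LYP-D3(BJ)/6-31G(d), 25.6 kcal/mol at B3LYP-D3(BJ)/def2-TZVP and 24.9 kcal/mol at ωB97X-D/def2-SVP.

The saddle point is one question; the two ends of the step are another. What lies between the separated reactants and the product, level by level? The calculation arrives at a reaction energy of -27.4 kcal/mol between the separate, relaxed molecules of the two sides, in electronic energy at B3LYP-D3(BJ)/def2-SVP in the gas phase. Next stands a reaction energy of -27.1 kcal/mol between the separate, relaxed molecules of the two sides, in electronic energy at B3LYP-D3(BJ)/6-31G(d)//B3LYP-D3(BJ)/def2-SVP in the gas phase. Then comes a reaction energy of -20.1 kcal/mol between the separate, relaxed molecules of the two sides, in electronic energy at B3LYP-D3(BJ)/def2-TZVP//B3LYP-D3(BJ)/def2-SVP in the gas phase. The same order of levels closes with a reaction energy of -33.1 kcal/mol between the separate, relaxed molecules of the two sides, in electronic energy at ωB97X-D/def2-SVP//B3LYP-D3(BJ)/def2-SVP in the gas phase. Outside that comparison, ωB97M-V/def2-TZVP, which benchmarks usually find more accurate, gives this step a barrier of 27.7 kcal/mol and a reaction energy of -27.6 kcal/mol on the same geometries.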